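The reactant `C[C@@H:2](C(F)(F)C(F)(F)F)/[CH:8]=[CH:9]\[CH:6]=[CH2:3]` has a stereocentre at C2 that carries four different groups: a methyl group, a pentafluoroethyl group, the hydrogen H2 and a four-carbon chain attached through C8. The pentafluoroethyl group joins C2 through a carbon with two fluorines and ends in a trifluoromethyl group. The chain holds two double bonds, C8-C9 and C6-C3, linked by C9-C6. C8, C9 and C6 each carry one hydrogen, and the chain ends at the methylene carbon C3. The drawn product places H2 on that methylene end, and C3 ends as a new methyl group. H2-C2 breaks and H2-C3 forms. C2-C8 rises to a double bond and C9-C6 rises to a double bond. C8-C9 drops to a single bond and C6-C3 drops to a single bond. The stereocentre is gone in the product, and C2 keeps its methyl and pentafluoroethyl groups as an alkene carbon.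

Both paths share this list of bonds. They part at the geometry of the new double bond, and each goes by the name of its product: the EZ-alkenes path leads to `[CH3:3]/[CH:6]=[CH:9]\[CH:8]=[C:2](/C)C(F)(F)C(F)(F)F`, the ZZ-alkenes path to `[CH3:3]/[CH:6]=[CH:9]\[CH:8]=[C:2](\C)C(F)(F)C(F)(F)F`. In `[CH3:3]/[CH:6]=[CH:9]\[CH:8]=[C:2](/C)C(F)(F)C(F)(F)F` the methyl group stands cis to C9 across C2-C8, with the pentafluoroethyl group trans to it. In `C/C=C\C=C(\C)C(F)(F)C(F)(F)F` the two groups have changed places.

From the structures alone, the shift would pass through a cyclic transition structure with H2 bridging C2 and C3. The forecaster reasoned that one substituent on C2 would be tucked inside this array and that the other would point outward. Whatever sat inside should end up cis to C9 across the new double bond. The forecaster pictured that inside position as a tight slot and mistakenly took it to be pressed against the hydrogen on C9, which in fact points outward, while the inside group faces the C3 end of the chain. The EZ-alkenes path would then carry the methyl group inside, and the ZZ-alkenes path would have to carry the stiff fluorinated group through that slot. A pentafluoroethyl group was thought to be much larger than a methyl group, with fluorines that could not tuck away. The forecaster expected that the EZ-alkenes path would have the lower barrier. The forecaster guessed a size for the gap between the two barriers as well.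

Unless something else is named, an energy here is an electronic energy at ωB97M-V/def2-TZVP on geometries from B3LYP-D3(BJ)/def2-SVP in the gas phase, and a barrier is counted from the reactant at its lowest located minimum. The blind forecast that the EZ-alkenes path would have the lower barrier holds: the barrier in electronic energy above the reactant at its lowest located minimum at ωB97M-V/def2-TZVP//B3LYP-D3(BJ)/def2-SVP in the gas phase on the EZ-alkenes path, 40.6 kcal/mol, is lower than that on the ZZ-alkenes path, 42.4 kcal/mol. On the size of the separation, the blind forecast of 3.0 kcal/mol for the gap by which the EZ-alkenes path would lie below the other, both barriers taken in electronic energy above the reactant at its lowest located minimum at ωB97M-V/def2-TZVP//B3LYP-D3(BJ)/def2-SVP in the gas phase, came out 1.2 kcal/mol too large, which counts as a hit. The barrier in electronic energy above the reactant at its lowest located minimum at ωB97M-V/def2-TZVP//B3LYP-D3(BJ)/def2-SVP in the gas phase of the ZZ-alkenes path lies 1.8 kcal/mol above that of the EZ-alkenes path, and the EZ-alkenes path is favoured over the ZZ-alkenes path, of the paths computed.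

What do the two transition states look like? The place to start is the migrating hydrogen, the one atom that changes its partner. Bond orders are Wiberg bond orders in the IAO basis and charges are IAO charges, at B3LYP-D3(BJ)/def2-SVP. The hydrogen stands between its two carbons in each saddle point: H2-C3 at the EZ-alkenes transition state, 1.41 Å, is shorter than H2-C2, 1.45 Å, and H2-C3 at the ZZ-alkenes transition state, 1.40 Å, is shorter than H2-C2, 1.46 Å. How far has each of the two bonds to H2 come? At the EZ-alkenes transition state, H2-C2 and H2-C3 are about equally far along, and at the ZZ-alkenes transition state, H2-C2 and H2-C3 are about equally far along. Placed on the whole path between reactant and product, the transition state is central in both paths. Where do the two saddle points differ at the atoms that carry the shift? The two paths are about the same in the H2-C3 distance, the H2-C2 distance, the charge on H2, the charge on C2 and the charge on C3, all at the transition state.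

The two paths also end at different products, and the reaction energy compares each product with the reactant. The reaction energy in electronic energy between the separate, relaxed molecules of the two sides at ωB97M-V/def2-TZVP//B3LYP-D3(BJ)/def2-SVP in the gas phase on the ZZ-alkenes path, -0.1 kcal/mol, is higher than that on the EZ-alkenes path, -1.8 kcal/mol. Last comes the pair of barriers at the level that supplied the structures. The barrier in electronic energy above the reactant at its lowest located minimum at B3LYP-D3(BJ)/def2-SVP in the gas phase on the EZ-alkenes path, 36.7 kcal/mol, and that on the ZZ-alkenes path, 37.5 kcal/mol, are about the same.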